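In the reaction `c1coc(/[CH:1]=[CH:8]/[CH:6]=[CH2:9])c1.N#C[C:3](C#N)=[CH2:7]>>N#C[C:3]1(C#N)[CH2:9][CH:6]=[CH:8][C@H:1](c2ccco2)[CH2:7]1`, the diene `[CH2:9]=[CH:6]/[CH:8]=[CH:1]/c1ccco1` carries a 2-furyl group on C1, and the alkene `[CH2:7]=[C:3](C#N)C#N` bears two cyano groups on C3. The other member, `[CH2:9]=[CH:6]/[CH:8]=[CH:1]/C1CC1`, has a cyclopropyl group on C1 in place of the 2-furyl group and is the same in everything else. The varied group therefore sits directly on an atom that gains a bond. Two bonds form, C9-C3 and C1-C7, and the reacting atoms form a ring of six atoms at the transition state. In the same step C6-C8 rises to a double bond, while C9-C6, C8-C1 and C3-C7 each drop to a single bond.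

From the structures one would expect the barrier to depend on how well the diene gives up electrons to this alkene and on how well the group on C1 would carry positive charge. The forecaster reasoned that the 2-furyl ring would extend the conjugated system and would feed electron density from its oxygen toward C1. The cyclopropyl group should also support a cation next to it, but its conjugation with the diene should be weaker. The forecaster expected the 2-furyl member to have the lower barrier. The forecaster judged that the gap would stay moderate, since the cyclopropyl group should itself be a reasonably good donor.

Energies are given in electronic energy at ωB97M-V/def2-TZVP//B3LYP-D3(BJ)/def2-SVP in the gas phase and a barrier is counted from the separated molecules, unless something else is named. Now the two barriers. The blind forecast that the 2-furyl member would have the lower barrier does not hold: the barrier in electronic energy above the separated molecules at ωB97M-V/def2-TZVP//B3LYP-D3(BJ)/def2-SVP in the gas phase for the cyclopropyl member, 13.5 kcal/mol, is lower than that for the 2-furyl member, 14.9 kcal/mol. The blind forecast of 2.0 kcal/mol for the gap by which the 2-furyl member would lie below the other, both barriers taken in electronic energy above the separated molecules at ωB97M-V/def2-TZVP//B3LYP-D3(BJ)/def2-SVP in the gas phase, came out 3.4 kcal/mol too large. In the calculation, the barrier in electronic energy above the separated molecules at ωB97M-V/def2-TZVP//B3LYP-D3(BJ)/def2-SVP in the gas phase of the 2-furyl member lies 1.4 kcal/mol above that of the cyclopropyl member.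

The varied group stands on C1. The next bond to ask about is C1-C7, the one that closes at that atom. By bond order is meant the Wiberg bond order in the IAO basis, by charge the IAO charge, at B3LYP-D3(BJ)/def2-SVP. The calculation finds lengths of 2.38 Å for C9-C3 and 2.06 Å for C1-C7 at the transition state of the 2-furyl member, and the optimised structure of the other member has lengths of 2.51 Å for C9-C3 and 2.03 Å for C1-C7 at the transition state of the cyclopropyl member. The two members are about the same in the C1-C7 distance, the charge on C9, the charge on C3 and the charge on C7, all at the transition state. At the transition state of the 2-furyl member, C1-C7 is further along than C9-C3, and at the transition state of the cyclopropyl member, C9-C3 is less advanced than C1-C7. The transition state is early in both members.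

The remaining new bond joins C9, the other diene end, to C3. Here the two members part: C9-C3 at the transition state of the cyclopropyl member, 2.51 Å, is longer than that bond at the transition state of the 2-furyl member, 2.38 Å. On C1 itself, the charge on C1 at the transition state of the 2-furyl member, -0.11 e, is more negative than that at the transition state of the cyclopropyl member, -0.08 e.

The 2-furyl product is `N#CC1(C#N)CC=C[C@H](c2ccco2)C1` and the cyclopropyl product is `N#CC1(C#N)CC=C[C@@H](C2CC2)C1`, each with a ring of six atoms. For the whole step, the reaction energy in electronic energy between the separate, relaxed molecules of the two sides at ωB97M-V/def2-TZVP//B3LYP-D3(BJ)/def2-SVP in the gas phase for the 2-furyl member, -42.7 kcal/mol, is higher than that for the cyclopropyl member, -46.2 kcal/mol. The barrier in electronic energy above the separated molecules at B3LYP-D3(BJ)/def2-SVP in the gas phase for the cyclopropyl member, 8.0 kcal/mol, is lower than that for the 2-furyl member, 10.4 kcal/mol.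

Does the C9-C3 distance at the transition state go along with the barrier?

In this pair the lower barrier in electronic energy above the separated molecules at ωB97M-V/def2-TZVP//B3LYP-D3(BJ)/def2-SVP in the gas phase goes with the longer C9-C3 distance at the transition state.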